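Question: for the step `O=[CH:6][CH2:5][N:1]=[O:3]>>O=[CH:6][N+:1]([O-:3])=[CH2:5]`, what would somebody forecast from the structures alone, what does the calculation give, and what becomes of each guess?

The forecaster could see the two drawn structures, `O=[CH:6][CH2:5][N:1]=[O:3]` and `O=[CH:6][N+:1]([O-:3])=[CH2:5]`, the list of the bonds that change, and the method to be used. No energy, no length and no bond order from the calculation lay before it. The drawings show this much. The formyl carbon C6 is attached to the methylene carbon C5 in the reactant and to the nitrogen N1 in the product. C5-C6 breaks. C6-N1 forms. C5-N1 is drawn single in the reactant and rises to a double bond in the product. N1-O3 is drawn double in the reactant and drops to a single bond in the product, where N1 bears a formal positive charge and O3 a formal negative one. The three reacting atoms C5, C6 and N1 make up a ring of three atoms at the transition state.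

The forecaster reasoned that the formyl group shifts from carbon to nitrogen in a single bridged event. It reasoned that a carbonyl carbon should migrate readily, since its empty pi orbital could support the three-centre arrangement. The forecaster argued that the passage would nevertheless be costly in a neutral closed-shell molecule. It reasoned that the angles of the small ring would be unfavourable and that the nitrogen-oxygen pi bond would have to be weakened. The forecaster held that no cationic centre would pull the group across. On the position, the forecaster thought that the product should lie below the reactant, so that the transition state should not be late. It reasoned that both partial bonds would have to be developed for the bridge to work, so it expected a roughly symmetric saddle point. The forecaster guessed equal lengths for the two partial bonds.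

Now the geometry of the calculation. The carbon-carbon bond starts with C5-C6 measuring 1.52 Å at the reactant end of the path. At the saddle point the calculation gives lengths of 1.76 Å for C6-N1 and 1.88 Å for C5-C6 at the transition state. The new bond ends with C6-N1 measuring 1.50 Å at the product end of the path. To follow the bonding itself, a convention is needed: the bond orders are of Wiberg's kind, in the IAO basis and the charges are IAO charges, at B3LYP-D3(BJ)/def2-SVP. The calculation then gives a bond order of 0.48 for C6-N1 at the transition state and a bond order of 0.48 for C5-C6. For the two bonds of the frame it gives a bond order of 1.24 for C5-N1 and a bond order of 1.57 for N1-O3. As a measure of progress, on average the two forming and breaking bonds stand at 54% of their change in bond order. As for the sequence, along the path C6-N1 and C5-C6 change together, and the path runs in one stage.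

The remaining question is how high the saddle point lies. On the convention: what follows is electronic energy at M06-2X/def2-TZVP on geometries from B3LYP-D3(BJ)/def2-SVP in the gas phase wherever nothing else is named, with each barrier counted from the minimum at the reactant end of the path. The calculation gives a 36.5 kcal/mol barrier in electronic energy above the minimum at the reactant end of the path at M06-2X/def2-TZVP//B3LYP-D3(BJ)/def2-SVP in the gas phase. For the whole step it gives a reaction energy of -2.4 kcal/mol in electronic energy between the minima at the two ends of the path at M06-2X/def2-TZVP//B3LYP-D3(BJ)/def2-SVP in the gas phase.

The verdicts come item by item. On the bond to nitrogen: the blind forecast of 1.90 Å for C6-N1 at the transition state came out 0.14 Å too long, which counts as a hit. On the bond between the carbons: the forecast of 1.90 Å for C5-C6 came out 0.02 Å too long, which counts as a hit. On the place of the saddle point along the path: the blind forecast that the transition state would be central holds: this is a central transition state. On the energy: the blind forecast of 40.0 kcal/mol for the barrier in electronic energy above the minimum at the reactant end of the path at M06-2X/def2-TZVP//B3LYP-D3(BJ)/def2-SVP in the gas phase came out 3.5 kcal/mol too high.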